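Seeing the structures, the forecaster judged that the ring on the left should be fragile: `N#Cc1ccc([C:7]2=[CH:4][CH2:6][O:2][S@:5](=O)[CH2:8]2)cc1>>N#Cc1ccc([C:7]([CH:4]=[CH2:6])=[CH2:8])cc1.O=[S:5]=[O:2]`. The step drawn here, read from left to right, is a retro-hetero-Diels-Alder loss of sulfur dioxide from a sultine to a diene.

The ring on the left has six atoms, C7, C4, C6, O2, S5 and C8, with a double bond between C7 and C4 and a further oxygen on S5. C7 also carries a benzene ring with a cyano group para to it. On the right the six-membered ring is gone: C6-O2 breaks, C8-S5 breaks, C7-C4 drops to a single bond, C8-C7 and C4-C6 each rise to a double bond, and O2-S5 rises to a double bond in sulfur dioxide.

The forecaster argued that the carbon-oxygen bond should be weak and polarized, and that the carbon-sulfur bond should be long and weak. It thought that sulfur dioxide should leave as an exceptionally stable small molecule. The forecaster reasoned that the aryl group on C7 should conjugate with the forming diene. It judged that this conjugation should stabilize the transition state somewhat, because the C8-C7 double bond would be partly developed there. The forecaster inferred a figure for the barrier from these points.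

For the geometry, C6-O2 was thought to be the stronger and more polar of the two breaking bonds, so it should lengthen and stay relatively short at the transition state. The forecaster expected the softer C8-S5 to stretch further. The forecaster reasoned that the fragmentation should be close to thermoneutral in electronic energy or mildly uphill, and that the bonds should be only moderately extended. It concluded that the transition state should sit near the middle of the path.

The calculation locates a saddle point with a single imaginary frequency of 364i cm-1. The path has a single stage. The transition state is endo, and its reacting atoms form a ring of six atoms.

Take the carbon-sulfur bond, which goes from C8-S5 at 1.85 Å at the reactant end of the path to C8-S5 at 2.22 Å at the transition state. The forecast of 2.45 Å for C8-S5 was 0.23 Å too long. The carbon-oxygen bond runs from C6-O2 at 1.43 Å at the reactant end of the path to C6-O2 at 2.01 Å at the transition state. The forecast of 2.05 Å for C6-O2 was 0.04 Å too long, which counts as a hit. The guess that C8-S5 would stretch further does not hold: it remains the longer bond, but C6-O2 lengthens more. The motion along the imaginary mode is shared out between these two bonds: C8-S5 makes up 24% of the stretching of the two breaking bonds in the imaginary mode, and C6-O2 makes up 76% of the stretching of the two breaking bonds in the imaginary mode.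

Lengths are one measure of the change, and electron counts are another. By bond order is meant the Wiberg bond order in the IAO basis, by charge the IAO charge, at B3LYP-D3(BJ)/def2-SVP. The bond order of C8-S5 at the transition state, 0.44, is larger than that of C6-O2, 0.37. Around the carbon frame, the optimised structure has a C8-C7 bond order of 1.33 at the transition state, a C4-C6 bond order of 1.45 and a C7-C4 bond order of 1.39. Within the departing unit there is an O2-S5 bond order of 1.11.

How far have the breaking bonds come? C8-S5 stands at 53% of its change in bond order, and C6-O2 stands at 63% of its change in bond order. The two breaking bonds have made 58% of their change in bond order on average, with a synchronicity of 0.92 at the transition state. The blind forecast that the transition state would be central holds: this is a central transition state.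

The atoms of the carbon-oxygen bond can be followed by charge as well. The oxygen end has a charge of -0.56 e on O2 at the reactant end of the path and a charge of -0.69 e on O2 at the transition state. The carbon end has a charge of -0.06 e on C6 at the reactant end of the path and a charge of -0.12 e on C6 at the transition state.

That leaves the energies. Barriers are counted from the reactant at its lowest located minimum; unless something else is named they are given in electronic energy, in the gas phase, at ωB97M-V/def2-TZVP//B3LYP-D3(BJ)/def2-SVP. The overall step comes with a reaction energy in electronic energy between the separate, relaxed molecules of the two sides at ωB97M-V/def2-TZVP//B3LYP-D3(BJ)/def2-SVP in the gas phase that comes to 9.6 kcal/mol.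

Two continuum media give a view of the saddle point beyond the isolated molecule. Going from the gas phase to the SMD (solvation model based on density) continuum model of acetonitrile at B3LYP-D3(BJ)/def2-SVP, in electronic energy, moves the barrier, counted from the reactant at its lowest located minimum, by 0.5 kcal/mol, which counts as about the same. For the second medium, going from the gas phase to the SMD (solvation model based on density) continuum model of toluene at B3LYP-D3(BJ)/def2-SVP, in electronic energy, moves the barrier, counted from the reactant at its lowest located minimum, by 0.6 kcal/mol, which counts as about the same.

The height of the saddle point can then be read across the functionals and basis sets: the barrier in electronic energy above the reactant at its lowest located minimum in the gas phase, always with the saddle point and the minima on both sides as optimised at B3LYP-D3(BJ)/def2-SVP, comes to 19.0 kcal/mol at B3LYP-D3(BJ)/def2-SVP, 14.3 kcal/mol at B3LYP-D3(BJ)/def2-TZVP, 26.2 kcal/mol at M06-2X/6-311+G(d,p), 24.8 kcal/mol at PBE0-D3(BJ)/def2-SVP and 23.3 kcal/mol at ωB97M-V/def2-TZVP. The blind forecast of 25.0 kcal/mol for the barrier in electronic energy above the reactant at its lowest located minimum at ωB97M-V/def2-TZVP//B3LYP-D3(BJ)/def2-SVP in the gas phase was 1.7 kcal/mol too high, which counts as a hit.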